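Look first at the rings: two dichlorophenyl rings hang on neighbouring carbons of a central imidazole, and a carbonyl on the carbon between its nitrogens leads through an amide nitrogen to a piperidine ring.

`Clc1c[cH:8][c:5](-[c:7]2[c:1]([n:4](c([n:10]2)C(NN2CCCCC2)=O)[CH3:6])-[c:12]2[c:11]([Cl:9])cc(Cl)c[cH:3]2)c(c1)Cl`

The moving part is the bond C1-C12, which joins the imidazole to the phenyl ring holding C3 and C11. The motion is a biaryl-type turn through the plane. What stands beside that bond? Next to the axis, C7 bears an aryl ring, N4 bears a methyl group, C3 bears a hydrogen and C11 bears a chlorine. Going through the plane brings N4 past C3 and C7 past C11. Both geometries and energies were obtained with a neural network potential named OrbMol v2.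

The forecaster, seeing only the drawing, reasoned that two occupied neighbours on the imidazole and an ortho chlorine on the moving ring would hold the minimum strongly twisted, not far from perpendicular, with conjugation too weak a pull to flatten it. The adjacent aryl ring was taken to turn out of the plane as well, leaving the two rings stacked offset and roughly face to face. In the flat form, the forecaster judged the hydrogen on C3 against the methyl on N4 a moderate contact, and the chlorine on C11 passing C7 and its ring the dominant clash. That neighbouring ring could swing fully upright, the thinking went, and present its ipso carbon and π face to the chlorine instead of its own ortho chlorine. The wide exterior angles of the imidazole would splay the substituents apart, and bending at C1 and C12 would give further relief, though the methyl side offered little room. Set against a biaryl with one chlorine facing one hydrogen-like contact, this case looked harder with both sides occupied, yet the ring geometry softened it, and the forecaster committed to a fairly moderate barrier.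

The potential approximates ωB97M-V/def2-TZVPD. How far does the ring turn? The angle between the two ring planes reads 3° at the top of the barrier, against about 65° in the starting form and about 65° in the final form. The guess for the twist at the start, 72°, lay about 7° too wide. The torsion angle N4-C1-C12-C11 measures -175° at the top of the barrier. In the starting form C1-C12 is 1.47 Å, at the top of the barrier 1.49 Å, in the final form 1.47 Å. Where do the atoms meet? Where N4 passes C3, the nearest approach is H6···H3 at 1.91 Å, and where C7 passes C11, the nearest approach is C5···Cl9 at 2.88 Å. C7-C5 turns as well on the way. What does the passage cost? Gas-phase electronic energy is meant, counted from the first minimum. The turn about C1-C12 has a barrier of 21.3 kcal/mol. The barrier rests on one initial conformer. The guess of 14.5 kcal/mol for the barrier turned out 6.8 kcal/mol too low. End minus start is 0.3 kcal/mol, too little to call one the lower. The passage with N4 facing C11 was not computed.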